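`[CH:4]#[N+:6][S-:8].C[C:7](C)=[CH:1]C=O`

One swap: the formyl group on C1 of `CC(C)=CC=O` is replaced by a 3-furyl group in `CC(C)=Cc1ccoc1`. The other molecule, `C#[N+][S-]`, is the same in both. The formyl case as drawn is `[CH:4]#[N+:6][S-:8].C[C:7](C)=[CH:1]C=O>>C[C:7]1(C)[CH:4]=[N:6][S:8][C@@H:1]1C=O`, and the 3-furyl case is `[CH:4]#[N+:6][S-:8].C[C:7](C)=[CH:1]c1ccoc1>>C[C:7]1(C)[CH:4]=[N:6][S:8][C@H:1]1c1ccoc1`. Two bonds form, C4-C7 and S8-C1, and the new ring holds C4, N6, S8, C1 and C7. The changed group sits directly on C1, an end of the new bond S8-C1. C7, right next to C1, is an end of the new bond C4-C7.

Open questions for later me: how far does the barrier move with this swap? Does S8-C1, at the substituted carbon, look different at the transition state? Does C4-C7, next door, look different too? What charges sit on the reacting atoms?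

Barrier convention for these notes: barriers are counted from the separated molecules; unless something else is named they are given in electronic energy, in the gas phase, at ωB97M-V/def2-TZVP//B3LYP-D3(BJ)/def2-SVP. In the calculation, from the formyl member to the 3-furyl member the barrier in electronic energy above the separated molecules at ωB97M-V/def2-TZVP//B3LYP-D3(BJ)/def2-SVP in the gas phase goes up by 3.2 kcal/mol, from 9.2 kcal/mol to 12.4 kcal/mol.

Now the two transition states, bond by bond. Convention for the electron counting: bond orders are Wiberg bond orders in the IAO basis and charges are IAO charges, at B3LYP-D3(BJ)/def2-SVP. On position along the path, the transition state is early in both members.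

The group stands on C1. The next bond to ask about is S8-C1, at that very carbon. Here S8-C1 at the transition state of the 3-furyl member, 2.99 Å, is longer than that bond at the transition state of the formyl member, 2.89 Å. Now the bond one carbon over: C4-C7 at the transition state of the formyl member, 2.17 Å, and that bond at the transition state of the 3-furyl member, 2.19 Å, are about the same.

Then the charges on the atoms of the bond at the substituted carbon. Starting with that carbon, the charge on C1 at the transition state of the 3-furyl member, -0.13 e, is more positive than that at the transition state of the formyl member, -0.19 e. At the sulfur end, the charge on S8 at the transition state of the 3-furyl member, -0.02 e, is more negative than that at the transition state of the formyl member, 0.07 e.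

The products come next: the reaction energy in electronic energy between the separate, relaxed molecules of the two sides at ωB97M-V/def2-TZVP//B3LYP-D3(BJ)/def2-SVP in the gas phase for the 3-furyl member, -51.0 kcal/mol, is lower than that for the formyl member, -49.1 kcal/mol. The pair's barriers at the geometry's own level: the barrier in electronic energy above the separated molecules at B3LYP-D3(BJ)/def2-SVP in the gas phase for the formyl member, 4.2 kcal/mol, is lower than that for the 3-furyl member, 7.0 kcal/mol.

One charge is left, on the carbon next to the group: the charge on C7 at the transition state of the formyl member, 0.05 e, is more positive than that at the transition state of the 3-furyl member, 0.01 e. Which way does the charge on C7 go with the barrier in this pair?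

In this pair the lower barrier in electronic energy above the separated molecules at ωB97M-V/def2-TZVP//B3LYP-D3(BJ)/def2-SVP in the gas phase goes with the more positive charge on C7 at the transition state.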